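The ring of six reacting atoms at the saddle point of `C/[N:6]=[CH:5]\C.O[CH2:1][CH3:9]>>O[CH:1]=[CH2:9].C[NH:6][CH2:5]C` holds C1 and C9, C5 and N6, and the hydrogens H1 and H9. A carbon-hydrogen bond forms, a hydrogen-nitrogen bond forms, two carbon-hydrogen bonds break, a carbon-carbon single bond becomes a double bond and a carbon-nitrogen double bond becomes a single bond: this step and the other members of its class, steps that start from two molecules, taken from a public data set and computed anew, share this pattern of bonds. For the class it counts which bonds change and which of them share an atom, nothing else in the molecules; no member has more than 9 non-hydrogen atoms.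

One molecule, `C/[CH:5]=[N:6]\C`, is an imine: C5 is joined to N6 by a double bond, N6 bears a methyl group, and C5 bears a methyl group and one hydrogen. The other molecule, `[CH3:9][CH2:1]O`, is ethanol: C1 bears the hydroxyl group, H1 and a further hydrogen, and C9 is its methyl carbon, bearing H9 and two further hydrogens. In ethanol, C1-H1 breaks, C9-H9 breaks, and C1-C9 rises to a double bond. In the imine, H1-C5 forms, H9-N6 forms, and C5-N6 drops to a single bond. Two products result. In `[CH2:9]=[CH:1]O`, ethenol, the new double bond joins C1, which bears the hydroxyl group and one hydrogen, to C9, which bears two hydrogens. In `C[CH2:5][NH:6]C`, a secondary amine, N6 now bears the former H9 and C5 now bears the former H1.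

The two barriers are taken from the separated molecules; one level serves throughout, B3LYP-D3(BJ)/def2-SVP in the gas phase, for geometries and harmonic frequencies too; in this class two molecules meet at the saddle point. No vibration is ever at rest; what all of them keep at absolute zero is the zero-point energy, and its change enters the barrier. The electronic barrier of this step, 42.2 kcal/mol, becomes 39.1 kcal/mol with zero-point energy: the correction amounts to -3.1 kcal/mol. Counted over 43 of the class's steps, the correction has a median of -3.1 kcal/mol; the middle four fifths reach from -3.8 kcal/mol to -2.5 kcal/mol; the step told here lies inside that range. The rule to carry over: electronic barrier less 3.1 kcal/mol gives the barrier with zero-point energy, within 0.7 kcal/mol for at least four in five counted steps. Here: 42.2 kcal/mol less 3.1 kcal/mol leaves 39.1 kcal/mol, against 39.1 kcal/mol computed: 0.0 kcal/mol apart, inside the margin. B3LYP-D3(BJ)/def2-SVP puts this step's electronic barrier too low: on the same geometries ωB97M-V/def2-TZVP gives 51.5 kcal/mol.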